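`O=S(=O)(c1ccccc1)[N:7]=[N+:3]=[N-:1].C[C:6]#[C:5]Br>>C[c:6]1[n:7](S(=O)(=O)c2ccccc2)[n:3][n:1][c:5]1Br`

`CC(C)(C)[N:7]=[N+:3]=[N-:1].C[C:6]#[C:5]Br>>CC(C)(C)[n:7]1[n:3][n:1][c:5](Br)[c:6]1C`

Taken from left to right as drawn, the one reaction is a 1,3-dipolar cycloaddition of an azide to an alkyne and so is the other.

Same in both: the alkyne on the left-hand side, a three-carbon chain with the C6-C5 triple bond, a methyl group on C6 and a bromine on C5. Same in both as well: the azide chain N7, N3, N1 that meets it. The left-hand side of each reaction is two separate molecules, this alkyne and one azide; the right-hand side is one molecule, a triazole. Its five-membered ring runs N7, N3, N1, C5, C6 and closes back onto N7. Two bonds are new on the right: N7-C6 and N1-C5. Nothing bonded on the left is disconnected on the right, in either member. C6-C5 is a triple bond on the left and a ring bond on the right, and N3-N1, drawn double in the azide, is a ring bond too. The formal charges of the azide, plus on N3 and minus on N1, are gone from the right-hand side.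

Now the one change. The phenylsulfonyl member carries a phenylsulfonyl group on N7, joined through sulfur; the tert-butyl member carries a tert-butyl group on N7, joined through its quaternary carbon. N7 is itself one of the atoms whose bonds change, so the group sits directly on such an atom, on both sides. On the left it stands at the end of the azide chain; on the right it stands on ring atom N7, next to N3 and to C6, the carbon with the methyl group.

Either member's reaction energy is a difference between the separate, relaxed molecules of the two sides: right-hand side less left-hand side; the structures of reactants and products were optimised once, at B3LYP-D3(BJ)/def2-SVP, and both levels use them; which member has the lower, that is the more negative, reaction energy is said only for differences above 1.0 kcal/mol; neither the kind of energy nor the medium changes: each number is an electronic reaction energy in the gas phase.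

The reaction energies at M06-2X/def2-TZVP are -63.3 kcal/mol (the phenylsulfonyl member) and -70.5 kcal/mol (the tert-butyl member): a difference of 7.2 kcal/mol, and the tert-butyl member lies lower.

The phenylsulfonyl member has a reaction energy of -68.1 kcal/mol at ωB97M-V/def2-TZVP, the tert-butyl member one of -74.9 kcal/mol, so that the tert-butyl member lies 6.8 kcal/mol lower.

The difference, the tert-butyl member's reaction energy less the phenylsulfonyl member's, is itself a reaction energy: that of a formal exchange, the tert-butyl member's reaction run forwards and the phenylsulfonyl member's run backwards.

As the level changes, the phenylsulfonyl member's reaction energy shifts by -4.8 kcal/mol, the tert-butyl member's by -4.4 kcal/mol; the difference between the two changes by 0.4 kcal/mol, from -7.2 kcal/mol to -6.8 kcal/mol.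

For 420 pairs from 327 reactions of the class, a pair's difference changes by a median of 0.2 kcal/mol, against 3.4 kcal/mol for a reaction energy alone, both as sizes; in eight pairs out of ten the change is 0.4 kcal/mol or less; a lower member is named at M06-2X/def2-TZVP in 291 pairs; at ωB97M-V/def2-TZVP that member stays lower in 268, gives way in none, and the call is too close in 23; this pair was itself counted.

If a further pair from the class is to be judged, take the difference as it stands at M06-2X/def2-TZVP and use that value at ωB97M-V/def2-TZVP: eight pairs out of ten stay within 0.4 kcal/mol; in 268 of the 291 ranked pairs the lower member stays the same; single reaction energies are shifted at least twice as much, 3.4 kcal/mol against 0.2 kcal/mol in the median; whether either level is right in itself, these counts do not say.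

This pair's own difference changes by 0.4 kcal/mol between the two settings, within the rule's 0.4 kcal/mol; and the tert-butyl member keeps the lower reaction energy from M06-2X/def2-TZVP to ωB97M-V/def2-TZVP.

How often such an estimate holds was counted on some computed cases of the class; for further cases it may hold less often.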